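Which bonds change in the step `COc1ccccc1[C:6](=[CH2:1])[CH2:5][Se@:2](C)=[O:3]>>COc1ccccc1[C:6]([CH2:1][O:3][Se:2]C)=[CH2:5]`, and what stands at its reacting atoms on each side?

C6 carries a benzene ring with a methoxy group ortho to the point of attachment, and it stands between the two methylene carbons C1 and C5. The step drawn here, read from left to right, is a [2,3]-sigmatropic rearrangement of an allylic sulfoxide or selenoxide (the Mislow-Evans type).

The reactant is a neutral selenoxide: Se2 bears a methyl group, the oxygen O3 through a double bond, and the allyl chain through C5, and C1 is the terminal carbon of that chain's double bond to C6. Se2 is drawn with a defined configuration in the reactant and with none in the product. The product, an isomer of the reactant, is an allyl chain with oxygen at its end: O3 bears the selenium, and the selenium bears the methyl group. New on the product side is C1-O3; gone from it is C5-Se2. C6-C5 rises to a double bond, C1-C6 drops to a single bond, and Se2-O3 drops to a single bond.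

All energies are electronic energies in the gas phase; a reaction energy is the difference between the reactant and the product, each at its lowest located minimum; one set of geometries, optimised at B3LYP-D3(BJ)/def2-SVP, serves both levels. For this step the calculation gives a reaction energy of -16.7 kcal/mol at B3LYP-D3(BJ)/def2-SVP and of -10.6 kcal/mol at B3LYP-D3(BJ)/def2-TZVP; the shift is +6.1 kcal/mol. Among the 139 steps counted for this class, shifts run from +6.5 kcal/mol to +13.0 kcal/mol in eight cases of ten, with a median of +11.6 kcal/mol; this step, one of those counted, lies under that span. With a further step of this class in hand, the estimate of the reaction energy at B3LYP-D3(BJ)/def2-TZVP is the value at B3LYP-D3(BJ)/def2-SVP plus 11.6 kcal/mol, allowing 5.1 kcal/mol, that span's farthest reach from its median; the margin is on the shift between the two levels alone, not on how accurate either level is. This step by the rule: -16.7 kcal/mol plus 11.6 kcal/mol comes to -5.1 kcal/mol; at B3LYP-D3(BJ)/def2-TZVP the calculation gives -10.6 kcal/mol, a gap of 5.5 kcal/mol, outside the margin.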